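When I look at a step like this, I start with what sits on each reacting atom: `C[Se@@:2]([CH2:4][C:5](c1ncco1)=[CH2:6])=[O:7]>>C[Se:2][O:7][CH2:6][C:5](c1ncco1)=[CH2:4]`. On the left, Se2 carries a methyl group, the oxygen O7 and the methylene carbon C4. C4 is joined to C5, the middle carbon of the allyl unit, and C5 bears the oxazole ring and the terminal methylene carbon C6. Se2 is drawn with a defined configuration on this side. On the right, the chain runs from the methyl group through Se2 and O7 to C6, then on to C5, and C4 is now the terminal methylene carbon. The oxazole ring stays on C5 and is drawn alike on both sides, and Se2 has lost its drawn configuration. So C6-O7 forms and C4-Se2 breaks. In the same step C5-C4 rises to a double bond, C6-C5 drops to a single bond, and Se2-O7 drops to a single bond. The step drawn here, read from left to right, is a [2,3]-sigmatropic rearrangement of an allylic sulfoxide or selenoxide (the Mislow-Evans type).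

The drawing gives me the atoms to watch. The distances and heights along the way have to come from the calculation. What follows is electronic energy at B3LYP-D3(BJ)/def2-SVP in the gas phase wherever nothing else is named, with each barrier counted from the minimum at the reactant end of the path. The charges are IAO charges and the bond orders are of Wiberg's kind, in the IAO basis.

Take the pair C6 and O7, which make the new bond, and the pair C4 and Se2: at 1% of the stretch of the path in which the bonds change the electronic energy at B3LYP-D3(BJ)/def2-SVP in the gas phase is 2.3 kcal/mol above the minimum at the reactant end of the path, with C6-O7 at 2.82 Å (bond order 0.05), C4-Se2 at 2.08 Å (0.75).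

Where does the transition state lie? The transition state lies at 48% of the stretch of the path in which the bonds change.

What do C6-O7 and C4-Se2 look like there? At 48% of the stretch of the path in which the bonds change the electronic energy at B3LYP-D3(BJ)/def2-SVP in the gas phase is 9.2 kcal/mol above the minimum at the reactant end of the path, with C6-O7 at 2.04 Å (bond order 0.38), C4-Se2 at 2.41 Å (0.48).

How high is the climb? The step has a barrier in electronic energy above the minimum at the reactant end of the path at B3LYP-D3(BJ)/def2-SVP in the gas phase that comes to 9.2 kcal/mol. Beside it stands a barrier in electronic energy above the minimum at the reactant end of the path at ωB97M-V/def2-TZVP//B3LYP-D3(BJ)/def2-SVP in the gas phase that comes to 16.4 kcal/mol.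

How far have the forming and breaking bonds come at the transition state? The two forming and breaking bonds have made 39% of their change in bond order at the transition state, on average: by that measure (under 40% early, over 60% late) it is early; where it lies on the way, in per cent of the stretch, is another measure. The path has a single stage.

Now back to C6-O7 and C4-Se2: at 98% of the stretch of the path in which the bonds change the electronic energy at B3LYP-D3(BJ)/def2-SVP in the gas phase is 7.7 kcal/mol below the minimum at the reactant end of the path, with C6-O7 at 1.46 Å (bond order 0.92), C4-Se2 at 2.94 Å (0.06).

At 98% of that stretch the path is not yet at its end: the energy there lies 8.3 kcal/mol above the minimum at the product end of the path. The step has a -16.0 kcal/mol reaction energy in electronic energy between the minima at the two ends of the path at B3LYP-D3(BJ)/def2-SVP in the gas phase.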